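Which bonds have to be made and broken in `[CH2:1]=[N+:5]=[N-:8].C[C:2]#[C:6]c1cccc(C(F)(F)F)c1>>C[C:2]1=[C:6](c2cccc(C(F)(F)F)c2)[CH2:1][N:5]=[N:8]1`? Two bonds have to form: C1-C6, joining the methylene carbon of the diazo compound to the alkyne carbon that bears the ring with the trifluoromethyl group, and N8-C2, joining the terminal nitrogen to the alkyne carbon that bears the methyl group. Does any bond break completely? None does. C1-N5 drops to a single bond, and C6-C2, a triple bond on the left, is a double bond on the right. Count the ring atoms in the product: C1, N5, N8, C2 and C6 make a five-membered ring. The step drawn here, read from left to right, is a 1,3-dipolar cycloaddition of a diazo compound to an alkyne.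

You want a barrier for this step, but a barrier at which level? The saddle point and the minima on both sides were optimised at B3LYP-D3(BJ)/def2-SVP, and every other level here is a single point on those geometries. How far does the barrier differ from level to level? Which way does each change of level take it? And what becomes of the reaction energy? Unless the sentence names something else, read every energy as electronic energy at B3LYP-D3(BJ)/def2-SVP in the gas phase and every barrier as measured from the complex of the two partners.

Take the shifts now, one level at a time. Start with the two levels that share a basis set and keep the family name of the geometry's own level. Going from B3LYP-D3(BJ)/def2-SVP to B3LYP/6-31G(d)//B3LYP-D3(BJ)/def2-SVP, in electronic energy in the gas phase, moves the barrier, counted from the complex of the two partners, by 0.4 kcal/mol: the two values count as about the same. And the second of the two? Going from B3LYP-D3(BJ)/def2-SVP to B3LYP-D3(BJ)/6-31G(d)//B3LYP-D3(BJ)/def2-SVP, in electronic energy in the gas phase, lowers the barrier, counted from the complex of the two partners, by 1.7 kcal/mol. Now turn to the pair built on a different functional, with two basis sets. Going from B3LYP-D3(BJ)/def2-SVP to M06-2X/6-31G(d)//B3LYP-D3(BJ)/def2-SVP, in electronic energy in the gas phase, moves the barrier, counted from the complex of the two partners, by 0.6 kcal/mol: the two values count as about the same. Then change the basis set within that pair. Going from B3LYP-D3(BJ)/def2-SVP to M06-2X/6-311+G(d,p)//B3LYP-D3(BJ)/def2-SVP, in electronic energy in the gas phase, raises the barrier, counted from the complex of the two partners, by 1.3 kcal/mol. One level is left, with a functional and a basis set of its own. Going from B3LYP-D3(BJ)/def2-SVP to ωB97X-D/def2-TZVP//B3LYP-D3(BJ)/def2-SVP, in electronic energy in the gas phase, raises the barrier, counted from the complex of the two partners, by 3.3 kcal/mol.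

Now the barriers themselves, in the same order. How high is the step at the geometry's own level? The calculation gives a 20.9 kcal/mol barrier in electronic energy above the complex of the two partners at B3LYP-D3(BJ)/def2-SVP in the gas phase. From the opening level of the family you get a 21.3 kcal/mol barrier in electronic energy above the complex of the two partners at B3LYP/6-31G(d)//B3LYP-D3(BJ)/def2-SVP in the gas phase. The next level in line shows a 19.2 kcal/mol barrier in electronic energy above the complex of the two partners at B3LYP-D3(BJ)/6-31G(d)//B3LYP-D3(BJ)/def2-SVP in the gas phase. Moving to the other pair, you meet a 21.5 kcal/mol barrier in electronic energy above the complex of the two partners at M06-2X/6-31G(d)//B3LYP-D3(BJ)/def2-SVP in the gas phase. Its partner level carries a 22.2 kcal/mol barrier in electronic energy above the complex of the two partners at M06-2X/6-311+G(d,p)//B3LYP-D3(BJ)/def2-SVP in the gas phase. The remaining level gives a 24.2 kcal/mol barrier in electronic energy above the complex of the two partners at ωB97X-D/def2-TZVP//B3LYP-D3(BJ)/def2-SVP in the gas phase.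

What about the reaction energies, taken in that same order? The geometry's own level has a reaction energy that comes to -47.6 kcal/mol in electronic energy between the minima at the two ends of the path at B3LYP-D3(BJ)/def2-SVP in the gas phase. Next comes a reaction energy that comes to -49.1 kcal/mol in electronic energy between the minima at the two ends of the path at B3LYP/6-31G(d)//B3LYP-D3(BJ)/def2-SVP in the gas phase. Then you read a reaction energy that comes to -51.8 kcal/mol in electronic energy between the minima at the two ends of the path at B3LYP-D3(BJ)/6-31G(d)//B3LYP-D3(BJ)/def2-SVP in the gas phase. The other pair opens with a reaction energy that comes to -54.0 kcal/mol in electronic energy between the minima at the two ends of the path at M06-2X/6-31G(d)//B3LYP-D3(BJ)/def2-SVP in the gas phase. Its partner level has a reaction energy that comes to -49.0 kcal/mol in electronic energy between the minima at the two ends of the path at M06-2X/6-311+G(d,p)//B3LYP-D3(BJ)/def2-SVP in the gas phase. The line closes with a reaction energy that comes to -50.8 kcal/mol in electronic energy between the minima at the two ends of the path at ωB97X-D/def2-TZVP//B3LYP-D3(BJ)/def2-SVP in the gas phase.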